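`C[C:4](=[O:1])[N:2](C)[Si:3](C)(C)c1ccncc1>>C/[C:4]([O:1][Si:3](C)(C)c1ccncc1)=[N:2]\C`

`C[C:4](=[O:1])[N:2](C)[Si:3](C)(C)c1ccoc1>>C/[C:4]([O:1][Si:3](C)(C)c1ccoc1)=[N:2]\C`

Each of the two reactions drawn here, read from left to right, is a 1,3-shift of a silyl group from nitrogen to oxygen.

The single change between the two structures is the ring on silicon: the 4-pyridyl member carries a 4-pyridyl group on Si3, and the 3-furyl member carries a 3-furyl group in that same place. Each starting molecule is an amide of acetic acid. Its carbonyl carbon C4 bears a methyl group, a double bond to O1 and a single bond to N2. N2 carries a methyl group and the silyl group, and Si3 holds two methyl groups and the ring. In both members the Si3-O1 bond forms and the Si3-N2 bond breaks. N2-C4 rises to a double bond, and C4-O1 drops to a single bond. The changed ring sits directly on Si3, an atom that both gains and loses a bond. The pyridine ring has six atoms, one of them nitrogen, and silicon is attached to the carbon across the ring from that nitrogen. The furan ring has five atoms, one of them oxygen, and silicon is attached to a carbon one atom away from that oxygen. Each product is a silyl imidate: O1 now carries the silyl group with its ring, and N2 keeps its methyl group.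

The geometries come from B3LYP-D3(BJ)/def2-SVP for both levels; two barriers that lie 1.0 kcal/mol or less apart count as too close to call; a barrier means, for both members, the height above the reactant at its lowest located minimum; the numbers compared are electronic energies in the gas phase.

At M06-2X/def2-TZVP, the 4-pyridyl member has a barrier of 14.8 kcal/mol and the 3-furyl member one of 17.0 kcal/mol; the 4-pyridyl member's is the lower by 2.2 kcal/mol.

The 4-pyridyl member's barrier stands at 13.3 kcal/mol and the 3-furyl member's at 15.7 kcal/mol at ωB97M-V/def2-TZVP: the two lie 2.4 kcal/mol apart, and the 4-pyridyl member has the lower barrier.

From M06-2X/def2-TZVP to ωB97M-V/def2-TZVP the 4-pyridyl member's barrier moves by -1.5 kcal/mol and the 3-furyl member's by -1.3 kcal/mol; the gap between the two, counted as the 3-furyl member's barrier less the 4-pyridyl member's, changes from +2.2 kcal/mol to +2.4 kcal/mol, by 0.2 kcal/mol.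

With 244 pairs of 171 reactions of this class counted, the sizes of the moves have these medians: 1.3 kcal/mol for a barrier, 0.3 kcal/mol for a gap; for eight of ten gaps the move is 0.7 kcal/mol or less; counted over the 154 pairs whose gap is called at M06-2X/def2-TZVP: the same order at ωB97M-V/def2-TZVP in 135, the other order in none, too close to call in 19; the count holds this pair too.

For a further pair of this class, carry the gap over from M06-2X/def2-TZVP to ωB97M-V/def2-TZVP unchanged and allow 0.7 kcal/mol, which covers eight cases of ten; the barriers themselves move at least twice as far: 1.3 kcal/mol in the median against 0.3 kcal/mol; what is counted is how the change of level carries through a pair, not the error of either level.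

This pair's own move of the gap, 0.2 kcal/mol, lies within the 0.7 kcal/mol of eight in ten; and the order stands: the lower barrier is the 4-pyridyl member's at M06-2X/def2-TZVP and at ωB97M-V/def2-TZVP.

How often such an estimate holds was counted on some computed cases of the class; for further cases it may hold less often.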